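How high is the barrier for `CC/[CH:6]=[N+:8](/C)[CH2-:9].CO[C:2]#[C:3]C>>CC[C@@H:6]1[N:8](C)[CH2:9][C:3](C)=[C:2]1OC`, and what does its transition state look like?

The forecaster reasoned that a dipole carrying only alkyl groups and no stabilizing acceptor would be high-lying and very nucleophilic. As drawn, from left to right, this step is a 1,3-dipolar cycloaddition of an azomethine ylide to an alkyne. Partner A is `[CH2-:9]/[N+:8](C)=[CH:6]\CC`, which bears C6, N8 and C9, and partner B is `C[C:3]#[C:2]OC`, which bears C2 and C3.

Let us read the drawing slowly, atom by atom. C6 carries an ethyl group and C9 is a methylene end. N8 stands between them and bears a methyl group. On partner B, C2 carries the methoxy group and C3 a methyl group. Two bonds form, C6-C2 and C9-C3, and they close a ring of five atoms with a double bond left between C2 and C3, while the C6-N8 double bond drops to a single bond.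

Now back to the forecaster, who had only this drawing to go on. The forecaster reasoned that the methoxy group would lower the acceptor ability of partner B and raise the barrier somewhat. It reasoned that the great reactivity of partner A should still keep that barrier low. The forecaster thought that the step would be strongly exothermic, so the transition state should come early with long forming bonds. The forecaster argued that the methoxy oxygen would push electron density onto C3 and leave C2 as the electrophilic end of partner B. From the structures one would then expect C6 to engage C2 more strongly than C9 would engage C3. The C6-C2 distance should be noticeably shorter than the C9-C3 distance, and both should stay long.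

Let us now walk through the calculation one item at a time, beginning with the geometry of the saddle point. The optimised structure has a single imaginary frequency of 247i cm-1. C6-C2 makes up 59% of the stretching of the two forming bonds in the imaginary mode, and C9-C3 makes up 41% of the stretching of the two forming bonds in the imaginary mode.

Start with the bond on the ethyl side, and compare C6-C2 at 1.51 Å at the product end of the path with C6-C2 at 2.39 Å at the transition state. The forecast of 2.28 Å for C6-C2 was 0.11 Å too short, which counts as a hit. On the methyl side of partner B, the pair to compare is C9-C3 at 1.51 Å at the product end of the path and C9-C3 at 2.73 Å at the transition state. The forecast of 2.50 Å for C9-C3 was 0.23 Å too short. C9-C3 at the transition state, 2.73 Å, is longer than C6-C2, 2.39 Å.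

Distances are one yardstick, and we need a second one next: by bond order is meant the Wiberg bond order in the IAO basis, by charge the IAO charge, at B3LYP-D3(BJ)/def2-SVP. Along the path the bonds change in one stage. The bond order of C6-C2 at the transition state, 0.19, and that of C9-C3, 0.16, are about the same. The bonds already present in the partners stand with a bond order of 1.33 for C6-N8 at the transition state, a bond order of 1.36 for C9-N8 and a bond order of 2.51 for C2-C3. C6-C2 has covered 19% of the way to its product bond order, and C9-C3 has covered 15% of the way to its product bond order. On average the two forming bonds stand at 17% of their change in bond order. The blind forecast that the transition state would be early holds: the transition state is early.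

Charge moves between the partners as well: partner A has given up 0.15 e of charge at the transition state, and partner B has taken up 0.15 e of charge at the transition state. The frontier orbitals give two pairings to look at. One pairing joins the HOMO of partner A at -4.1 eV at B3LYP-D3(BJ)/def2-SVP and the LUMO of partner B at 1.5 eV at B3LYP-D3(BJ)/def2-SVP. The other joins the HOMO of partner B at -6.2 eV at B3LYP-D3(BJ)/def2-SVP and the LUMO of partner A at 0.0 eV at B3LYP-D3(BJ)/def2-SVP. The gap from the HOMO of partner B to the LUMO of partner A at B3LYP-D3(BJ)/def2-SVP, 6.2 eV, is larger than the gap from the HOMO of partner A to the LUMO of partner B at B3LYP-D3(BJ)/def2-SVP, 5.6 eV.

Now we can turn to energies: here the level is B3LYP-D3(BJ)/def2-TZVP//B3LYP-D3(BJ)/def2-SVP in the gas phase, energies are told in enthalpy and a barrier is measured from the separated molecules, save where something else is named. Each partner pays to take on its shape at the saddle point, and the electronic distortion energy of partner A at B3LYP-D3(BJ)/def2-SVP in the gas phase, 5.7 kcal/mol, is smaller than that of partner B, 7.9 kcal/mol. Against that price stands an electronic interaction energy of -13.1 kcal/mol between the two distorted partners at the transition state at B3LYP-D3(BJ)/def2-SVP in the gas phase. For the whole step, from one side of the arrow to the other, the calculation has a reaction energy that comes to -79.2 kcal/mol between the separate, relaxed molecules of the two sides, in enthalpy at B3LYP-D3(BJ)/def2-TZVP//B3LYP-D3(BJ)/def2-SVP in the gas phase. That leaves the height you asked about, and the calculation gives a barrier of 4.7 kcal/mol above the separated molecules, in enthalpy at B3LYP-D3(BJ)/def2-TZVP//B3LYP-D3(BJ)/def2-SVP in the gas phase. The blind forecast of 9.5 kcal/mol for the barrier in enthalpy above the separated molecules at B3LYP-D3(BJ)/def2-TZVP//B3LYP-D3(BJ)/def2-SVP in the gas phase was 4.8 kcal/mol too high.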